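When the nitrone `COc1ccc(/C=[N+](/C)[O-])cc1` adds across the alkyne `C#CC(F)F`, which carbon of the triple bond ends up on oxygen, the one that bears the difluoromethyl group or the one that bears hydrogen?

The answer starts with the atoms. In the nitrone, `COc1ccc(/[CH:8]=[N+:4](/C)[O-:7])cc1`, the three reacting atoms stand in a row: C8, which carries the methoxyphenyl group and one hydrogen, then N4, which carries the methyl group and the formal positive charge, then O7, which carries the formal negative charge. The alkyne, `FC(F)[C:5]#[CH:9]`, has two unlike ends: C5 carries the difluoromethyl group and C9 carries a hydrogen. Each end of the row takes one end of the alkyne, and a ring of five atoms closes, made of C8, N4, O7 and the two alkyne carbons.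

Two pairings are open. One is the substituted carbon at oxygen path, `COc1ccc(/[CH:8]=[N+:4](/C)[O-:7])cc1.FC(F)[C:5]#[CH:9]>>COc1ccc([C@H:8]2[N:4](C)[O:7][C:5](C(F)F)=[CH:9]2)cc1`. Its new bonds are C8-C9 and O7-C5, and its product has the difluoromethyl group on C5, next to O7. The other is the substituted carbon at carbon path, `COc1ccc(/[CH:8]=[N+:4](/C)[O-:7])cc1.FC(F)[C:5]#[CH:9]>>COc1ccc([C@H:8]2[N:4](C)[O:7][CH:9]=[C:5]2C(F)F)cc1`. Its new bonds are C8-C5 and O7-C9, and its product has the difluoromethyl group on C5, next to C8, the ring carbon that bears the methoxyphenyl group. On both paths C8-N4 drops to a single bond and the triple bond between C5 and C9 becomes a double bond. Throughout, the bond orders are of Wiberg's kind, in the IAO basis, at B3LYP-D3(BJ)/def2-SVP.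

That leaves three questions. How far have the new bonds come at each transition state? How high does each barrier stand? And how do the two transition states compare?

Start with the substituted carbon at oxygen path. The optimised saddle point has 2.19 Å for C8-C9 and 2.05 Å for O7-C5 at the transition state of the substituted carbon at oxygen path. In bond order, C8-C9 has made 35% of its change in bond order, and O7-C5 has made 32% of its change in bond order.

Now the substituted carbon at carbon path, where the partners of C8 and O7 change places. Its saddle point has 2.25 Å for C8-C5 and 1.99 Å for O7-C9 at the transition state of the substituted carbon at carbon path. In bond order, C8-C5 has made 30% of its change in bond order, and O7-C9 has made 34% of its change in bond order.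

Where do these two saddle points stand in energy? Unless the sentence names something else, read every energy as electronic energy at ωB97M-V/def2-TZVP on geometries from B3LYP-D3(BJ)/def2-SVP in the gas phase and every barrier as measured from the separated molecules. For the pair of them, going from the substituted carbon at oxygen path to the substituted carbon at carbon path lowers the barrier in electronic energy above the separated molecules at ωB97M-V/def2-TZVP//B3LYP-D3(BJ)/def2-SVP in the gas phase by 1.5 kcal/mol, from 11.8 kcal/mol to 10.3 kcal/mol. On that count, the substituted carbon at carbon path is favoured over the substituted carbon at oxygen path, of the paths computed.

With the barriers in place, the two transition states can be set side by side. Position along the path comes next: the transition state is early in both paths. How evenly do the two new bonds advance on the path that makes C8-C5? O7-C9 and C8-C5 are about equally far along at the transition state of the substituted carbon at carbon path.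

The products are different molecules too: the ring carries the difluoromethyl group next to O7 in one and next to C8 in the other. How do their energies stand against the starting molecules? The reaction energy in electronic energy between the separate, relaxed molecules of the two sides at ωB97M-V/def2-TZVP//B3LYP-D3(BJ)/def2-SVP in the gas phase on the substituted carbon at carbon path, -51.7 kcal/mol, is lower than that on the substituted carbon at oxygen path, -49.1 kcal/mol.

One further comparison stays with the barriers, on the method that produced the geometries. The barrier in electronic energy above the separated molecules at B3LYP-D3(BJ)/def2-SVP in the gas phase on the substituted carbon at carbon path, 5.7 kcal/mol, is lower than that on the substituted carbon at oxygen path, 7.7 kcal/mol.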